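`COC(=O)[c:5]1[n:4][n:8][cH:1][n:7][n:3]1.Br[C:2]#[CH:9]`

Notes to self on this step. The six-membered ring has four nitrogens and two carbons. C5 carries the ester group and sits between N3 and N4, while C1 carries only a hydrogen and sits between N7 and N8. On the alkyne, C2 carries the bromine and C9 carries a hydrogen.

The step as drawn: `COC(=O)[c:5]1[n:4][n:8][cH:1][n:7][n:3]1.Br[C:2]#[CH:9]>>COC(=O)[C@@:5]12[N:4]=[N:8][C@@H:1]([N:7]=[N:3]1)[CH:9]=[C:2]2Br`.

The step drawn here, read from left to right, is a Diels-Alder reaction of an azine with an alkyne.

Two bonds form, C5-C2 and C1-C9, and the drawn product is a bicycle with two nitrogen-nitrogen bridges. N3-N7 and N4-N8 each rise to a double bond. C5-N3, C5-N4, N7-C1 and N8-C1 each drop to a single bond. C2-C9 is drawn as a double bond in the product.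

Now for what one would expect from the structures alone. The forecaster reasoned that the ester group on C5 would make the ring a better acceptor and bring the barrier down. It judged the alkyne a weak donor that would push the barrier back up. The forecaster argued that C9 would be the more nucleophilic end of the alkyne and C1 the unsubstituted carbon of the ring. It expected C1-C9 to form earlier, while C5-C2 should lag behind between the carbons bearing the ester group and the bromine. The second bond was expected to close in the same descent, with no intermediate on the way. The forecaster also expected a central transition state, since the ring's special stability would go only gradually and the product should lie strongly downhill.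

Now along the path, from the reactant end. What follows is electronic energy at B3LYP-D3(BJ)/def2-SVP in the gas phase, with each barrier counted from the complex of the two partners, wherever nothing else is named. By bond order is meant the Wiberg bond order in the IAO basis.

Where does the transition state lie? 37% of the stretch of the path in which the bonds change lies before the transition state.

On to C5-C2 and C1-C9: the point at 37% of the stretch of the path in which the bonds change has an electronic energy at B3LYP-D3(BJ)/def2-SVP in the gas phase of 19.3 kcal/mol above the complex of the two partners, with 2.39 Å for C5-C2 (bond order 0.23), 2.09 Å for C1-C9 (0.36).

The blind forecast that the transition state would be central does not hold: judged by how far the bond changes have come at the transition state, 29% on average (under 40% early, over 60% late), the transition state is early; the per cent of the stretch says where it lies on the way, which is another measure.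

For the height of the climb, the calculation gives a barrier of 22.6 kcal/mol above the complex of the two partners, in electronic energy at ωB97M-V/def2-TZVP//B3LYP-D3(BJ)/def2-SVP in the gas phase. The path itself carries a barrier of 19.3 kcal/mol above the complex of the two partners, in electronic energy at B3LYP-D3(BJ)/def2-SVP in the gas phase.

The blind forecast of 19.0 kcal/mol for the barrier in electronic energy above the complex of the two partners at B3LYP-D3(BJ)/def2-SVP in the gas phase proved 0.3 kcal/mol too low, which counts as a hit.

Do C1-C9 and C5-C2 change together or one after the other? C1-C9 is half changed at 47% of the stretch of the path in which the bonds change, and C5-C2 is half changed at 60% of that stretch.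

The blind forecast that C1-C9 would change before C5-C2 along the path has the numbers leaning its way: they put C1-C9 ahead, though not by enough on every measure for a firm call.

Then the shape of the path: the forecast that the path would run in one stage holds: the path runs in one stage.

Next, C5-C2 and C1-C9 once more: the point at 97% of the stretch of the path in which the bonds change has an electronic energy at B3LYP-D3(BJ)/def2-SVP in the gas phase of 31.9 kcal/mol below the complex of the two partners, with 1.63 Å for C5-C2 (bond order 0.93), 1.53 Å for C1-C9 (0.99).

From the point at 97% of that stretch the energy has 7.8 kcal/mol yet to fall to the minimum at the product end of the path. The calculation gives a reaction energy that comes to -39.7 kcal/mol between the minima at the two ends of the path, in electronic energy at B3LYP-D3(BJ)/def2-SVP in the gas phase.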